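The step runs `C/[C:3](N)=[CH:9]/[C:5](O)=[C:6](\C)N>>C[C:3]1(N)[CH:9]=[C:5](O)[C:6]1(C)N`. The forecaster thought of a thermal four-electron electrocyclic closure on first sight of these structures.

What can anyone read off the drawing before asking for a number? C3 and C6 are the two ends of the open chain, and each carries a methyl and an amino group. C5 carries a hydroxy group, and C9 carries a hydrogen. C6-C3 forms. C5-C6 drops to a single bond, C3-C9 drops to a single bond, and C5-C9 rises to a double bond. The product ring holds four carbons: C3, C9, C5 and C6.

What would such a closure have to pay for? The forecaster reasoned that the new bond would unite two fully substituted carbons inside a four-membered ring. It concluded that the closure would be uphill overall. The forecaster argued that the amino and hydroxy groups would lend some stabilisation to a twisted saddle point and trim the barrier; it judged that the price of forcing the two ends together would largely cancel that gain.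

And where on the path should the saddle point lie? The forecaster reasoned that an uphill closure should have a transition state resembling the ring more than the open chain. It pictured C3 and C6 as already close to bonding distance, and it concluded that the transition state would be late. The forecaster guessed a figure for the barrier and a figure for the forming C6-C3 distance.

Now the calculation, one question at a time. Is there a single event to examine, or a sequence of them? The path has a single stage, and the saddle point of that path has a single imaginary frequency of 353i cm-1.

How long is the new bond in the ring, and how long at the saddle point? The ring in the optimised product has C6-C3 measuring 1.63 Å at the product end of the path. The saddle point shows C6-C3 measuring 2.25 Å at the transition state. The forecast of 2.15 Å for C6-C3 is 0.10 Å shorter than the calculated value and counts as a hit.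

Next comes the energy, and a convention has to be fixed for it: barriers are counted from the minimum at the reactant end of the path; unless something else is named they are given in electronic energy, in the gas phase, at ωB97M-V/def2-TZVP//B3LYP-D3(BJ)/def2-SVP. How do the two ends of the path compare? The closure carries a reaction energy of 13.2 kcal/mol in electronic energy between the minima at the two ends of the path at ωB97M-V/def2-TZVP//B3LYP-D3(BJ)/def2-SVP in the gas phase. And what stands between them? The calculation gives a barrier of 48.9 kcal/mol in electronic energy above the minimum at the reactant end of the path at ωB97M-V/def2-TZVP//B3LYP-D3(BJ)/def2-SVP in the gas phase. The blind forecast of 38.0 kcal/mol for the barrier in electronic energy above the minimum at the reactant end of the path at ωB97M-V/def2-TZVP//B3LYP-D3(BJ)/def2-SVP in the gas phase lies 10.9 kcal/mol under the calculated value.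

One question remains: what does the saddle point look like in its electrons? The charges are IAO charges and the bond orders are of Wiberg's kind, in the IAO basis, at B3LYP-D3(BJ)/def2-SVP. What happens on the two carbons that join? The computed structures carry a charge of -0.04 e on C6 at the reactant end of the path and a charge of 0.07 e on C6 at the transition state. The other end of the new bond has a charge of 0.14 e on C3 at the reactant end of the path and a charge of 0.12 e on C3 at the transition state.

How far has the new bond come? C6-C3 has made 44% of its change in bond order, which corresponds to a C6-C3 bond order of 0.41. And the three bonds of the chain? At the saddle point they stand at a C5-C6 bond order of 1.21, a C5-C9 bond order of 1.51 and a C3-C9 bond order of 1.26. The blind forecast that the transition state would be late does not hold: this is a central transition state.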